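Bonds to break in `COC(=O)OC[C@@:8]1([Cl:2])[N:9]=[N:7]1>>COC(=O)OC[C:8][Cl:2].[N:9]#[N:7]`: C8-N9 and C8-N7. The step drawn here, read from left to right, is a loss of dinitrogen from a diazirine to a carbene. The reactant, `COC(=O)OC[C@@:8]1([Cl:2])[N:9]=[N:7]1`, holds a three-membered ring of C8, N9 and N7. N9 and N7 are joined to each other by a double bond, and each has a single bond to C8. Neither nitrogen bears any other substituent or any hydrogen, and every formal charge in the drawing is zero. C8 is the one carbon of the ring and has four single bonds: to N9, to N7, to Cl2, and to a methylene carbon outside the ring. That methylene carbon is bonded to an oxygen of a methyl carbonate group. Along the chain come the methylene carbon, that oxygen, the carbonyl carbon with its doubly bonded oxygen, then a methoxy group. No atom of this chain carries a label, and the chain is drawn identically on both sides of the arrow. The drawing shows no new bond between atoms that were apart in the reactant. N9-N7 is drawn double in the ring and triple on the right, in `N#N`, a molecule of those two atoms and nothing else. C8-Cl2 is drawn single on both sides. In the other product, `COC(=O)OC[C:8][Cl:2]`, the ring is gone, and C8 bears Cl2 and the methylene carbon and nothing else. One molecule on the left gives two on the right. Electronic energies in the gas phase, barriers from the reactant at its lowest located minimum; both levels on geometries from B3LYP-D3(BJ)/def2-SVP. Between B3LYP-D3(BJ)/def2-SVP and ωB97M-V/def2-TZVP this step's barrier moves by 0.0 kcal/mol: from 32.0 kcal/mol to 32.0 kcal/mol. That move has a median of +1.3 kcal/mol in its class (56 steps computed alike) and runs from -0.2 kcal/mol to +2.7 kcal/mol in eight of ten: this step lies inside that span. For a next step of this class computed alike: add the class's median to the barrier at B3LYP-D3(BJ)/def2-SVP and allow for 1.5 kcal/mol: in eight of ten or more of these steps the sum lay that near the barrier at ωB97M-V/def2-TZVP. For this step the sum is 33.3 kcal/mol and the barrier at ωB97M-V/def2-TZVP 32.0 kcal/mol: 1.3 kcal/mol apart, within the allowance; with nothing added the two barriers lie 0.0 kcal/mol apart; this step is itself among the 56 steps counted.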